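Start with the atoms that react in `C[CH:5]=[N+:4]=[N-:2].C[C:1](CO)=[CH2:8]>>C[C@@H:5]1[N:4]=[N:2][CH2:8][C@:1]1(C)CO`. C5 carries a methyl group and one hydrogen and is bonded to N4, and N2 is the terminal nitrogen beyond N4. On the other partner, C1 carries a methyl group and a hydroxymethyl group, and C8 is a bare methylene end. The new bonds are C5-C1 and N2-C8, and C5-N4 and C1-C8 each drop to a single bond. The drawn product has a ring of five atoms: C5, N4, N2, C8 and C1.

The step drawn here, read from left to right, is a 1,3-dipolar cycloaddition of a diazo compound to an alkene.

How high is the climb to the saddle point? What becomes of that number when the kind of energy, the level or the medium changes?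

Reference point for these notes: unless the sentence names something else, read every energy as electronic energy at ωB97M-V/def2-TZVP on geometries from B3LYP-D3(BJ)/def2-SVP in the gas phase and every barrier as measured from the separated molecules. Bare electronic energy comes first, and the calculation gives a 16.5 kcal/mol barrier in electronic energy above the separated molecules at ωB97M-V/def2-TZVP//B3LYP-D3(BJ)/def2-SVP in the gas phase.

Zero-point energy is the vibrational energy that a molecule retains even in its lowest vibrational state. Including it gives an 18.3 kcal/mol barrier in electronic energy with zero-point energy above the separated molecules at ωB97M-V/def2-TZVP//B3LYP-D3(BJ)/def2-SVP in the gas phase. Seen as a shift, the barrier, counted from the separated molecules, rises by 1.8 kcal/mol when electronic energy with zero-point energy takes the place of electronic energy at B3LYP-D3(BJ)/def2-SVP in the gas phase.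

Enthalpy comes next, with a 17.4 kcal/mol barrier in enthalpy above the separated molecules at ωB97M-V/def2-TZVP//B3LYP-D3(BJ)/def2-SVP in the gas phase. As a shift, the barrier, counted from the separated molecules, moves by 0.9 kcal/mol when enthalpy takes the place of electronic energy at B3LYP-D3(BJ)/def2-SVP in the gas phase: the two values count as about the same.

Free energy in its harmonic form brings a 31.4 kcal/mol barrier in free energy (harmonic, 1 atm) above the separated molecules at ωB97M-V/def2-TZVP//B3LYP-D3(BJ)/def2-SVP in the gas phase. Here, the barrier, counted from the separated molecules, rises by 14.9 kcal/mol when free energy (harmonic, 1 atm) takes the place of electronic energy at B3LYP-D3(BJ)/def2-SVP in the gas phase. The low modes treated after Grimme give a 31.6 kcal/mol barrier in free energy (low modes after Grimme, 1 atm) above the separated molecules at ωB97M-V/def2-TZVP//B3LYP-D3(BJ)/def2-SVP in the gas phase.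

Then the standard state changes. The harmonic treatment now gives a 29.5 kcal/mol barrier in free energy (harmonic, 1 M) above the separated molecules at ωB97M-V/def2-TZVP//B3LYP-D3(BJ)/def2-SVP in the gas phase, and as a shift, the barrier, counted from the separated molecules, rises by 13.0 kcal/mol when free energy (harmonic, 1 M) takes the place of electronic energy at B3LYP-D3(BJ)/def2-SVP in the gas phase. The low-mode treatment gives a 29.7 kcal/mol barrier in free energy (low modes after Grimme, 1 M) above the separated molecules at ωB97M-V/def2-TZVP//B3LYP-D3(BJ)/def2-SVP in the gas phase.

Now the same geometries at other levels. Side by side, one set of structures, the saddle point and the minima on both sides as optimised at B3LYP-D3(BJ)/def2-SVP, gives a barrier in electronic energy above the separated molecules in the gas phase of 13.2 kcal/mol at B3LYP-D3(BJ)/def2-SVP, 15.4 kcal/mol at B3LYP-D3(BJ)/def2-TZVP, 18.0 kcal/mol at M06-2X/def2-TZVP, 15.9 kcal/mol at ωB97X-D/6-311+G(d,p) and 16.5 kcal/mol at ωB97M-V/def2-TZVP. For the same functional, set against B3LYP-D3(BJ)/def2-SVP, B3LYP-D3(BJ)/def2-TZVP//B3LYP-D3(BJ)/def2-SVP raises the barrier, counted from the separated molecules, by 2.2 kcal/mol; both barriers are in electronic energy in the gas phase. For a different functional, set against B3LYP-D3(BJ)/def2-SVP, M06-2X/def2-TZVP//B3LYP-D3(BJ)/def2-SVP raises the barrier, counted from the separated molecules, by 4.8 kcal/mol; both barriers are in electronic energy in the gas phase. Likewise, set against B3LYP-D3(BJ)/def2-SVP, ωB97X-D/6-311+G(d,p)//B3LYP-D3(BJ)/def2-SVP raises the barrier, counted from the separated molecules, by 2.7 kcal/mol; both barriers are in electronic energy in the gas phase.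

Continuum solvent comes last, with two solvents, each under two models. For the opening case, going from the gas phase to a conductor-like polarizable continuum model of acetonitrile at B3LYP-D3(BJ)/def2-SVP, in electronic energy, moves the barrier, counted from the separated molecules, by 0.9 kcal/mol: the two values count as about the same. Under the second model, going from the gas phase to the SMD (solvation model based on density) continuum model of acetonitrile at B3LYP-D3(BJ)/def2-SVP, in electronic energy, moves the barrier, counted from the separated molecules, by 0.5 kcal/mol: the two values count as about the same. For the other solvent, going from the gas phase to a conductor-like polarizable continuum model of toluene at B3LYP-D3(BJ)/def2-SVP, in electronic energy, moves the barrier, counted from the separated molecules, by 0.5 kcal/mol: the two values count as about the same. Its second model completes the set: going from the gas phase to the SMD (solvation model based on density) continuum model of toluene at B3LYP-D3(BJ)/def2-SVP, in electronic energy, moves the barrier, counted from the separated molecules, by 0.5 kcal/mol: the two values count as about the same.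

Now to where the step leads. The step has a -27.3 kcal/mol reaction energy in electronic energy between the minima at the two ends of the path at B3LYP-D3(BJ)/def2-SVP in the gas phase. The path ends with a -34.9 kcal/mol reaction energy in electronic energy between the minima at the two ends of the path at ωB97M-V/def2-TZVP//B3LYP-D3(BJ)/def2-SVP in the gas phase.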